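`CC[C:6](=[O:4])/[CH:5]=[C:9](/C)[O:8][C:7](=O)c1ccc(Cl)cc1>>CC/[C:6]([O:4][C:7](=O)c1ccc(Cl)cc1)=[CH:5]/[C:9](C)=[O:8]`

`CC[C:6](=[O:4])/[CH:5]=[C:9](/C)[O:8][C:7](=O)CC>>CC/[C:6]([O:4][C:7](=O)CC)=[CH:5]/[C:9](C)=[O:8]`

As drawn, from left to right, either reaction is a 1,5-shift of an acyl group between the two oxygens of an enol ester of a 1,3-dicarbonyl compound.

What stays the same in both reactions is the backbone. C6 carries an ethyl group and a carbonyl oxygen, O4. C6 is joined to C5, a carbon with one hydrogen, and C5 is double-bonded to C9. C9 carries a methyl group and the enol oxygen O8, and O8 is the ester oxygen bound to the acyl carbon C7. C7 has its own carbonyl oxygen, which stays a carbonyl oxygen in the drawing on both sides. In both reactions the new bond O4-C7 forms and the bond O8-C7 breaks. Along the backbone, C6-C5 rises to a double bond, C9-O8 rises to a double bond, O4-C6 drops to a single bond and C5-C9 drops to a single bond.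

The one group that is changed is the group on C7. In the 4-chlorophenyl member it is a benzene ring, bonded through the ring carbon opposite the chlorine. In the ethyl member it is an ethyl group, a second one in that molecule beside the one on C6. Either group sits directly on C7, the atom at which one bond forms and the other breaks. Each product is again an enol ester: O4 is the ester oxygen on C7, C6 with its ethyl group is the enol carbon, and C9 with its methyl group is a ketone carbon with O8 as its carbonyl oxygen.

The numbers compared are barriers at B3LYP-D3(BJ)/def2-SVP in the gas phase; the zero of both barriers is the reactant at its lowest located minimum; no structure is optimised anew for the other kind of energy: geometries and harmonic frequencies are those of B3LYP-D3(BJ)/def2-SVP; which barrier is the lower is said only for gaps over 1.0 kcal/mol; a free energy here means 298.15 K and an ideal gas at 1 atm for every molecule. In electronic energy the barrier is 15.4 kcal/mol for the 4-chlorophenyl member and 13.2 kcal/mol for the ethyl member: the ethyl member has the lower barrier, by 2.2 kcal/mol. For the 4-chlorophenyl member the barrier in free energy is 15.2 kcal/mol, for the ethyl member it is 13.8 kcal/mol, a gap of 1.4 kcal/mol with the ethyl member as the lower. The barriers move by -0.2 kcal/mol for the 4-chlorophenyl member and by +0.6 kcal/mol for the ethyl member between electronic energy and free energy; taken as the ethyl member's barrier less the 4-chlorophenyl member's, the gap is -2.2 kcal/mol in electronic energy and -1.4 kcal/mol in free energy, a move of 0.8 kcal/mol. Over 311 counted pairs, made of 235 reactions of this class, the median size of a barrier's move is 0.6 kcal/mol, that of a gap's move 0.4 kcal/mol; 0.7 kcal/mol or less is the move of eight gaps in ten; the order that is called in electronic energy, in 175 pairs, stands in free energy in 148, is turned round in none and is too close to call in 27; the count takes in this pair too. Turning to a further pair of the class, take the gap in electronic energy as the estimate of the gap in free energy, usually to within 0.7 kcal/mol; against a gap's 0.4 kcal/mol, a barrier's own median move is 0.6 kcal/mol: more, but not twice as much; none of these numbers says how accurate the harmonic treatment is. Worked on this pair: a move of 0.8 kcal/mol, beyond the allowance of 0.7 kcal/mol; the order of the two holds, with the ethyl member the lower in electronic energy as in free energy.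

How often such an estimate holds was counted on some computed cases of the class; for further cases it may hold less often.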